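Let us begin with what our forecaster could see: the structures, the bonds that change, the level and the medium. What it could not see was any number from the calculation. Here is the step as drawn: `CC(C)[N-:6]/[N+:4](C)=[N:8]/C.[CH:9]#[CH:1]>>CC(C)[N:6]1[N:4](C)[N:8](C)[CH:9]=[CH:1]1`. As drawn, from left to right, this step is a 1,3-dipolar cycloaddition of an azimine to an alkyne. Partner A is `C/[N:8]=[N+:4](\C)[N-:6]C(C)C`, which bears N4, N6 and N8, and partner B is `[CH:9]#[CH:1]`, which bears C1 and C9.

Read the structures with me. In partner A the isopropyl group sits on N6, which carries the formal negative charge. N4, in the middle of the chain, carries a methyl group and the formal positive charge. N8 carries the other methyl group and a double bond to N4. In partner B, C1 and C9 are joined by a triple bond, and each bears one hydrogen. Which bonds must form? N8-C9 forms and N6-C1 forms, and the product is a ring of five atoms: N6, N4, N8, C9 and C1. N8-N4 drops to a single bond, and the triple bond between C9 and C1 is a double bond in the ring.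

What would you make of this with no computer at hand? The forecaster reasoned that the isopropyl and methyl groups would push electron density into the nitrogen chain. It thought partner A would therefore act as the nucleophilic partner. The forecaster judged that an azimine would be a reactive dipole, and it reasoned that this would pull the barrier down. It thought partner B would be a poor acceptor, and it reasoned that this would keep the barrier from being very low. A figure for the barrier above the complex of the two partners was expected to come from that balance.

Which end should bind closer? The forecaster reasoned that N6, with its formal negative charge, would be the more nucleophilic end. It expected N6-C1 to be the shorter forming bond at the transition state. It thought N8-C9 would trail because it mistakenly took the lone pair of N8 to be partly tied up in the double bond to N4, when that pair lies in the plane of the nitrogen chain, outside the pi bond. And how far along should the saddle point lie? The forecaster reasoned that forming two new sigma bonds would make the step strongly exothermic. It expected an early transition state with long forming bonds.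

Now for the calculation. Unless something else is named, an energy here is an electronic energy at ωB97M-V/def2-TZVP on geometries from B3LYP-D3(BJ)/def2-SVP in the gas phase, and a barrier is counted from the complex of the two partners. How high is the saddle point? The barrier in electronic energy above the complex of the two partners in the gas phase, always with the saddle point and the minima on both sides as optimised at B3LYP-D3(BJ)/def2-SVP, comes to 17.3 kcal/mol at B3LYP-D3(BJ)/def2-SVP, 19.8 kcal/mol at B3LYP/6-31G(d), 20.2 kcal/mol at ωB97X-D/6-311+G(d,p), 21.2 kcal/mol at ωB97X-D/def2-TZVP and 19.7 kcal/mol at ωB97M-V/def2-TZVP. The blind forecast of 13.0 kcal/mol for the barrier in electronic energy above the complex of the two partners at ωB97M-V/def2-TZVP//B3LYP-D3(BJ)/def2-SVP in the gas phase came out 6.7 kcal/mol too low. The path ends at the ring, with a reaction energy in electronic energy between the minima at the two ends of the path at ωB97M-V/def2-TZVP//B3LYP-D3(BJ)/def2-SVP in the gas phase that comes to -47.9 kcal/mol. Along the path the bonds change in one stage, and the saddle point between the two ends carries a single imaginary frequency of 388i cm-1.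

What about the forming bonds at that saddle point? The optimised structure has N8-C9 measuring 2.08 Å at the transition state. The forecast of 2.35 Å for N8-C9 came out 0.27 Å too long. On the other side of the growing ring you find N6-C1 measuring 2.21 Å. The forecast of 2.20 Å for N6-C1 came out 0.01 Å too short, which counts as a hit. Set side by side, N6-C1 at the transition state, 2.21 Å, is longer than N8-C9, 2.08 Å. The forecast that N6-C1 would be the shorter forming bond does not hold. The finished ring has N8-C9 measuring 1.42 Å at the product end of the path and N6-C1 measuring 1.41 Å. What does the motion across the saddle point look like? N8-C9 makes up 58% of the stretching of the two forming bonds in the imaginary mode, and N6-C1 makes up 42% of the stretching of the two forming bonds in the imaginary mode.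

Next, look at the electrons. The charges are IAO charges and the bond orders are of Wiberg's kind, in the IAO basis, at B3LYP-D3(BJ)/def2-SVP. Between the two molecules, partner A has given up 0.08 e of charge at the transition state, and partner B has taken up 0.08 e of charge at the transition state. How far have the new bonds come? The saddle point carries N8-C9 with a bond order of 0.36 at the transition state and N6-C1 with a bond order of 0.32. Beside them stand the bonds of the old framework, with N8-N4 with a bond order of 1.29, C9-C1 with a bond order of 2.54 and N4-N6 with a bond order of 1.32. N8-C9 has covered 33% of the way to its product bond order, and N6-C1 has covered 30% of the way to its product bond order. On average the two forming bonds stand at 31% of their change in bond order. At the transition state, N8-C9 and N6-C1 are about equally far along. Where on the path does that put the saddle point? The blind forecast that the transition state would be early holds: the saddle point is early.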